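`C/[N+:4]([O-:3])=[CH:2]/C1CC1.C[C:8]#[CH:5]`

Two paths lead away from the same starting structures, and they differ only in which carbon of the triple bond goes to which end of the chain of C2, N4 and O3.

In `C/[N+:4]([O-:3])=[CH:2]/C1CC1`, O3 carries the negative formal charge, N4 the positive one, and C2 bears the cyclopropyl ring. In `C[C:8]#[CH:5]`, a triple bond joins C8, which bears the methyl group, to the terminal carbon C5, which bears a hydrogen. Two bonds form on each path, one to C2 and one to O3.

On the substituted carbon at oxygen path, C8 meets O3 and C5 meets C2: `C/[N+:4]([O-:3])=[CH:2]/C1CC1.C[C:8]#[CH:5]>>C[N:4]1[O:3][C:8](C)=[CH:5][C@H:2]1C1CC1`. Here C2-C5 and O3-C8 form in the same step. C5-C8 drops to a double bond and C2-N4 drops to a single bond.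

The substituted carbon at carbon path pairs the ends the other way round: `C/[N+:4]([O-:3])=[CH:2]/C1CC1.C[C:8]#[CH:5]>>C[N:4]1[O:3][CH:5]=[C:8](C)[C@@H:2]1C1CC1`. Now C2-C8 and O3-C5 form, while C8-C5 drops to a double bond and C2-N4 drops to a single bond.

Each product holds a five-membered ring of N4, O3 and three carbons, and the drawn formal charges are gone. In `C[C:8]1=[CH:5][C@@H:2](C2CC2)[N:4](C)[O:3]1` the methyl group stands on the ring carbon bonded to O3. In `C[C:8]1=[CH:5][O:3][N:4](C)[C@H:2]1C1CC1` it stands on the ring carbon bonded to C2.

Three questions are open. How far apart do the new partners stand at each saddle point? How high is each barrier? And in what do the two transition states differ?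

Take the distances. On both paths the reacting atoms form a ring of five atoms at the transition state. For the pairing of C5 with C2, the calculation locates C2-C5 at 2.17 Å and O3-C8 at 2.16 Å at the transition state of the substituted carbon at oxygen path. The opposite pairing has C2-C8 at 2.22 Å and O3-C5 at 2.08 Å at the transition state of the substituted carbon at carbon path.

How high is each barrier? Unless something else is named, an energy here is an electronic energy at ωB97M-V/def2-TZVP on geometries from B3LYP-D3(BJ)/def2-SVP in the gas phase, and a barrier is counted from the separated molecules. Set side by side, from the substituted carbon at oxygen path to the substituted carbon at carbon path the barrier in electronic energy above the separated molecules at ωB97M-V/def2-TZVP//B3LYP-D3(BJ)/def2-SVP in the gas phase goes up by 2.8 kcal/mol, from 13.9 kcal/mol to 16.7 kcal/mol. With both barriers in hand, the substituted carbon at oxygen path is favoured over the substituted carbon at carbon path, of the paths computed.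

In what do the two transition states differ? A word on the quantities comes ahead of the answer: the charges are IAO charges and the bond orders are of Wiberg's kind, in the IAO basis, at B3LYP-D3(BJ)/def2-SVP. Begin with the atoms of the molecule that brings the cyclopropyl ring. The charge on C2 at the transition state of the substituted carbon at oxygen path, -0.02 e, and that at the transition state of the substituted carbon at carbon path, -0.03 e, are about the same. The oxygen comes next: the charge on O3 at the transition state of the substituted carbon at oxygen path, -0.46 e, is more negative than that at the transition state of the substituted carbon at carbon path, -0.43 e.

What of the two carbons from the triple bond? One transition state holds -0.29 e on C5 at the transition state of the substituted carbon at oxygen path and 0.03 e on C8. The other holds -0.17 e on C5 at the transition state of the substituted carbon at carbon path and -0.09 e on C8.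

How do the two new bonds of the substituted carbon at carbon path stand against each other? At the transition state of the substituted carbon at carbon path, C2-C8 and O3-C5 are about equally far along.

Where do the saddle points lie on the way from the starting molecules to the products? In the calculation, the transition state is early in both paths.

Now the two products, each with its ring closed. The reaction energy in electronic energy between the separate, relaxed molecules of the two sides at ωB97M-V/def2-TZVP//B3LYP-D3(BJ)/def2-SVP in the gas phase on the substituted carbon at oxygen path, -50.8 kcal/mol, is lower than that on the substituted carbon at carbon path, -47.4 kcal/mol.

The two barriers also appear in a second pair of numbers: the barrier in electronic energy above the separated molecules at B3LYP-D3(BJ)/def2-SVP in the gas phase on the substituted carbon at oxygen path, 9.5 kcal/mol, is lower than that on the substituted carbon at carbon path, 12.1 kcal/mol.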